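Which groups sit on or next to the reacting atoms of this step? Read them off the drawing with me: `COC(OC)[C:6]1=[C:2](Cl)[CH2:5][S:7](=O)(=O)[CH2:3]1>>COC(OC)[C:6]([C:2](Cl)=[CH2:5])=[CH2:3].O=[S:7]=O`. The step drawn here, read from left to right, is a cheletropic loss of sulfur dioxide from a 3-sulfolene to a diene.

Start on the left, where you have a single molecule, a five-membered ring with one sulfur atom in it. S7 carries two oxygen atoms, each by a double bond, and it is bonded to C5 and to C3. What are those two carbons? Both are methylene carbons with no substituent on them. Now look at their ring neighbours: C2 carries a chlorine atom, and C6 carries a dimethoxymethyl group, a carbon with two methoxy groups and one hydrogen. C2 and C6 are the two ends of the ring's double bond.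

What do you find on the right? Two molecules: sulfur dioxide, `O=[S:7]=O`, which takes S7 away with both its oxygen atoms, and the open-chain diene `[CH2:5]=[C:2](Cl)[C:6](=[CH2:3])C(OC)OC`. Which bonds are gone? C5-S7 breaks, and C3-S7 breaks. Which bonds are new? Between atoms that were unbonded on the left, none forms. C5-C2 rises to a double bond, and C6-C3 rises to a double bond. C2-C6 drops to a single bond. C5 and C3 are now the two ends of the diene chain.

Everything here is at B3LYP-D3(BJ)/def2-SVP in the gas phase, the geometries and harmonic frequencies too; the two reaction energies told here are taken between the separate, relaxed molecules of the two sides, as the product side's energy less the reactant side's; throughout this class one molecule becomes two; each species counts as an ideal gas at 1 atm, 298.15 K. This step has an electronic reaction energy of 10.8 kcal/mol; in free energy it stands at -6.2 kcal/mol: a correction of -17.0 kcal/mol. By itself the entropy term is -14.3 kcal/mol: each of the two products has translation and rotation of its own, where the one reactant had a single share; the remaining -2.7 kcal/mol of the correction comes from zero-point energy and thermal enthalpy. Whatever the class, over 8,144 computed steps in which one molecule becomes two, the largest with 24 non-hydrogen atoms, the correction has a median of -15.1 kcal/mol, and four in five lie between -17.1 kcal/mol and -13.3 kcal/mol; a step of an unknown class can go by this: take 15.1 kcal/mol off its electronic reaction energy, give or take 2.0 kcal/mol. That margin comes from the steps counted, most of which lose a small molecule, and does not hold for every class: many steps that split a molecule take off about 18 kcal/mol. Set apart as this class, 493 counted steps show a median correction of -16.5 kcal/mol, with -17.4 kcal/mol to -15.9 kcal/mol for four in five; this step's own correction lies inside that range. On a further step of the class the estimate of the reaction energy in free energy is its electronic reaction energy less 16.5 kcal/mol, give or take 0.9 kcal/mol (how far that range reaches from its median); the margins told here describe the correction's spread, not the reaction energy's accuracy. The coarser rule, worked on this step, gives -4.3 kcal/mol where the calculation has -6.2 kcal/mol: 1.9 kcal/mol apart, inside the coarser rule's margin of 2.0 kcal/mol. By the class's rule the estimate is 10.8 kcal/mol less 16.5 kcal/mol, or -5.7 kcal/mol: a gap of 0.5 kcal/mol to the computed -6.2 kcal/mol, inside that rule's margin of 0.9 kcal/mol; on this step the class's rule is the closer of the two. This step's electronic reaction energy is better taken from ωB97M-V/def2-TZVP, which on the same geometries gives +19.3 kcal/mol. In free energy that makes +2.3 kcal/mol, which is uphill, not downhill.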